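`C[C:1](=[CH:2][CH-:7][N+:4](c1ccc(Cl)cc1)=[CH2:6])[CH3:9]`

H9-C6 has to be made and H9-C9 broken in `C[C:1](=[CH:2][CH-:7][N+:4](c1ccc(Cl)cc1)=[CH2:6])[CH3:9]>>C[C:1](/[CH:2]=[CH:7]\[N:4](c1ccc(Cl)cc1)[CH3:6])=[CH2:9]`.

The step drawn here, read from left to right, is a [1,6] shift of hydrogen from a methyl group, cis to the dipole on the far carbon of the vinyl group, to the methylene end of a vinyl azomethine ylide, giving an N-methyl-1-aminodiene.

What is the reactant? It is a neutral molecule drawn with two formal charges, positive on N4 and negative on C7. N4 is double-bonded to C6, a methylene carbon, and singly bonded to C7 and to a chlorophenyl ring whose chlorine stands para to N4. C7 bears one hydrogen and is joined to C2, which bears one hydrogen and a double bond to C1. C1 carries two methyl groups, and one of them, C9, is the source of H9.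

What is new at the carbon that gives up the hydrogen? C9 is now a methylene carbon, C9-C1 rises to a double bond, and C1-C2 drops to a single bond.

What is new at the carbon that receives it? C6 is now a methyl group on N4, and N4-C6 drops to a single bond. N4 and C7 carry no formal charge, and C2-C7 rises to a double bond, with C1 and N4 drawn cis across it.

Geometries from B3LYP-D3(BJ)/def2-SVP; on them electronic energies in the gas phase, barriers from the reactant at its lowest located minimum.

From B3LYP/def2-SVP to B3LYP-D3(BJ)/def2-SVP this step's barrier goes from 5.5 kcal/mol to 4.2 kcal/mol: by -1.3 kcal/mol. In its class 127 steps are computed alike, median move -1.5 kcal/mol; between -2.2 kcal/mol and -0.2 kcal/mol fall eight of ten moves: this step lies inside that span. What carries over to a next step computed alike is the barrier at B3LYP/def2-SVP plus the class's median, with an allowance of 1.3 kcal/mol, as an estimate of the barrier at B3LYP-D3(BJ)/def2-SVP: the sum lay that near in eight of ten or more of the steps counted. With no median added, this step's two barriers, 5.5 kcal/mol and 4.2 kcal/mol, are 1.3 kcal/mol apart; after the median is added the sum, 4.0 kcal/mol, stands 0.2 kcal/mol away, within the allowance. This step is not among the 127 steps counted.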